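`Fc1ccccc1[C:3]#[N+:2][S-:8].COC[C:1]#[CH:9]`

Start with the groups at the reacting atoms: an ortho-fluorophenyl ring sits on C3 of `Fc1ccccc1C#[N+][S-]`, a methoxymethyl group sits on C1 of `[CH:9]#[C:1]COC`, and C9 carries a single hydrogen. The step as drawn is `Fc1ccccc1[C:3]#[N+:2][S-:8].COC[C:1]#[CH:9]>>COC[c:1]1[s:8][n:2][c:3](-c2ccccc2F)[cH:9]1`. The step drawn here, read from left to right, is a 1,3-dipolar cycloaddition of a nitrile sulfide to an alkyne.

Note to self on the drawing. In the nitrile sulfide the chain runs from C3 through N2 to S8, with a triple bond between C3 and N2, the formal plus charge on N2 and the formal minus charge on S8. The fluorine stands on the ring carbon next to the one bonded to C3. The alkyne is terminal, with a triple bond between C1 and C9 and C9 as its end carbon. On C1 the side chain is a methylene, then the ether oxygen, then a methyl.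

Two bonds form: C3-C9 joins the nitrile carbon to the end carbon of the alkyne, and S8-C1 joins sulfur to the substituted alkyne carbon. The product is a five-membered ring, an isothiazole, and it carries no formal charges. C3-N2 and C9-C1, both triple in the reactants, are ring bonds in the product. C9 stands between C3 and C1 in the ring, and the aryl group and the methoxymethyl group flank it.

The zero of every barrier is the separated molecules; nothing was optimised in a solvent model: the gas-phase geometries are kept, and the energy in such a model is computed on them as they are; all barriers rest on electronic energies from B3LYP-D3(BJ)/def2-SVP. The barrier of this step is 5.5 kcal/mol in the gas phase, 7.8 kcal/mol in a conductor-like polarizable continuum model of acetonitrile, and the shift is +2.3 kcal/mol. Across the 413 steps counted in this class, this change of medium moves the barrier by +2.5 kcal/mol in the median; +1.9 kcal/mol to +3.8 kcal/mol covers eight of ten steps; this step is one of the counted; it lies within that span. If a further step of this class is in question, add 2.5 kcal/mol to its barrier in the gas phase to estimate the one in the conductor-like model of acetonitrile; the margin on that is 1.3 kcal/mol (so far does the span reach from its median); the margin takes up the spread of the shift: how near a continuum model comes to a real solvent is another matter; at 1.3 kcal/mol the margin is over half of the median's 2.5 kcal/mol: the rule says which way the barrier shifts rather than how far. For the step at hand, 5.5 kcal/mol plus 2.5 kcal/mol gives 8.0 kcal/mol, beside 7.8 kcal/mol computed in the conductor-like model of acetonitrile, and that leaves 0.2 kcal/mol, inside the margin; the barrier in the gas phase, left as it is, lies 2.3 kcal/mol from the value computed in the conductor-like model of acetonitrile.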